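`C=C/[CH:6]=[N+:7](/C)[CH2-:4].CCOC[C:2]#[CH:3]`

I begin with the ring of atoms in which the bonds change. It has five members: C6, N7 and C4 from one partner, C2 and C3 from the other. I write the reaction down so that I can read the labels off it: `C=C/[CH:6]=[N+:7](/C)[CH2-:4].CCOC[C:2]#[CH:3]>>C=C[C@H:6]1[N:7](C)[CH2:4][CH:3]=[C:2]1COCC`. As drawn, from left to right, this step is a 1,3-dipolar cycloaddition of an azomethine ylide to an alkyne.

Now the partner with the three-atom chain. C6 is doubly bonded to N7 and carries a vinyl group and one hydrogen. N7 carries the formal plus charge and a methyl group. C4 is a methylene end with the formal minus charge. That settles this partner.

Now the alkyne. C2-C3 is its triple bond. C3 carries one hydrogen. C2 carries a methylene group linked to an ether oxygen, and that oxygen carries an ethyl group.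

Now the product as drawn. C6 is joined to C2, so one new bond is C6-C2. C4 is joined to C3, so the other new bond is C4-C3. Two bonds form, then, and the five atoms close into a ring. C6-N7 drops to a single bond. C2-C3 is a double bond in the ring. The vinyl group stays on C6, and the ether side chain stays on C2. The formal charges on N7 and C4 are gone. I commit to this reading of the drawing.

I need my terms fixed now. By bond order is meant the Wiberg bond order in the IAO basis. Energies are given in electronic energy at B3LYP-D3(BJ)/def2-SVP in the gas phase and a barrier is counted from the complex of the two partners, unless something else is named.

Where does the transition state lie? The transition state is reached at 24% of the stretch of the path in which the bonds change.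

How high is that point? The climb comes out as a 4.1 kcal/mol barrier at B3LYP-D3(BJ)/def2-SVP in the gas phase, in electronic energy, above the complex of the two partners. A second calculation gives a 5.3 kcal/mol barrier at ωB97M-V/def2-TZVP//B3LYP-D3(BJ)/def2-SVP in the gas phase, in electronic energy, above the complex of the two partners.

How far have the bond changes come there? Judged by how far the bond changes have come at the transition state, 19% on average (under 40% early, over 60% late), the transition state is early; the per cent of the stretch says where it lies on the way, which is another measure.

I look at the atom pairs C6 and C2, C4 and C3. At 24% of the stretch of the path in which the bonds change, the electronic energy at B3LYP-D3(BJ)/def2-SVP in the gas phase is 4.1 kcal/mol above the complex of the two partners, with C6-C2 at 2.64 Å (bond order 0.15), C4-C3 at 2.34 Å (0.26).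

Where do C6-C2 and C4-C3 stand at the close of that stretch? At 100% of that stretch the energy is -55.6 kcal/mol, with C6-C2 at 1.62 Å (bond order 0.91), C4-C3 at 1.54 Å (0.99). The path goes on beyond the point at 100% of that stretch: the energy there is still 15.6 kcal/mol above the minimum at the product end of the path. The calculation gives a -71.2 kcal/mol reaction energy at B3LYP-D3(BJ)/def2-SVP in the gas phase, in electronic energy, between the minima at the two ends of the path.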